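What does a reader see who has only `C/[N:5]=[N:7]/[N:4](C)[CH2:2]O>>C/[N:5]=[N+:7](/[N-:4]C)[CH2:2]O` before the eyes? The forecaster pictured the hydroxymethyl carbon sliding across one nitrogen-nitrogen bond, bridging both nitrogens on the way. As drawn, the reactant `C/[N:5]=[N:7]/[N:4](C)[CH2:2]O` is neutral, while the product `C/[N:5]=[N+:7](\[CH2:2]O)[N-:4]C` carries a formal positive charge on N7 and a formal negative charge on N4. The forecaster reasoned that such separated charge would find no support in a medium without solvent, and that the product should therefore lie above the reactant. From this it inferred that the transition state would be late. The forecaster thought that the migrating carbon would take on cationic character while both partial bonds are long, and that the neighbouring oxygen could donate into it and ease the shift. The forecaster argued that a carbon placed over two adjacent nitrogens would have poor overlap, and that the nitrogen lone pairs should repel each other. The cost of the climb to the product was expected to come on top of that. For the geometry, the forecaster expected the breaking bond to be stretched beyond an ordinary single bond, and it expected the forming bond to be the shorter of the two.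

What has to be known to begin with? The geometry of the saddle point. Is it a true saddle point at all? The optimised structure has a single imaginary frequency of 460i cm-1. How long is the bond that is being made? The structure shows a C2-N7 distance of 2.05 Å at the transition state, against a C2-N7 distance of 1.51 Å at the product end of the path. On this distance, the blind forecast of 1.86 Å for C2-N7 at the transition state is 0.19 Å shorter than the calculated value. And the bond that is being given up? It starts from a C2-N4 distance of 1.44 Å at the reactant end of the path and reaches a C2-N4 distance of 2.18 Å at the transition state. The forecast of 2.02 Å for C2-N4 is 0.16 Å shorter than the calculated value.

Lengths alone say nothing of how much bonding is left, and for that a definition is needed: by bond order is meant the Wiberg bond order in the IAO basis, by charge the IAO charge, at B3LYP-D3(BJ)/def2-SVP. The bridging carbon is tied to its two neighbours by a bond order of 0.31 for C2-N7 at the transition state and a bond order of 0.29 for C2-N4. How far along is each bond on its own scale? C2-N7 has covered 35% of the way to its product bond order, whereas C2-N4 has covered 72% of the way to its product bond order. Does the charge move with the carbon? The calculation finds a charge of -0.07 e on N4 at the reactant end of the path and a charge of -0.26 e on N4 at the transition state. What of the two bonds as a pair? On average the two forming and breaking bonds stand at 54% of their change in bond order. As to where the saddle point stands on the path, the blind forecast that the transition state would be late does not hold: this is a central transition state.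

Only the height remains, and a height needs a convention: unless something else is named, an energy here is an electronic energy at ωB97M-V/def2-TZVP on geometries from B3LYP-D3(BJ)/def2-SVP in the gas phase, and a barrier is counted from the minimum at the reactant end of the path. Between the two ends, the computed path has a reaction energy in electronic energy between the minima at the two ends of the path at ωB97M-V/def2-TZVP//B3LYP-D3(BJ)/def2-SVP in the gas phase that comes to 26.4 kcal/mol. The climb to the saddle point is a barrier in electronic energy above the minimum at the reactant end of the path at ωB97M-V/def2-TZVP//B3LYP-D3(BJ)/def2-SVP in the gas phase that comes to 73.1 kcal/mol. Against that number, the blind forecast of 44.0 kcal/mol for the barrier in electronic energy above the minimum at the reactant end of the path at ωB97M-V/def2-TZVP//B3LYP-D3(BJ)/def2-SVP in the gas phase lies 29.1 kcal/mol under the calculated value.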